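Notes on one step, for later use. The forecaster got the structures, the bonds that change, the level and the medium. Energies, lengths and charges stayed hidden from it. Start where it started, with the drawing: `c1ccc([N+:8](=[CH2:1])[O-:2])cc1.C/[CH:7]=[CH:3]\C=O>>C[C@@H:7]1[CH2:1][N:8](c2ccccc2)[O:2][C@@H:3]1C=O`. The step drawn here, read from left to right, is a 1,3-dipolar cycloaddition of a nitrone to an alkene. Partner A is `[CH2:1]=[N+:8]([O-:2])c1ccccc1`, which bears C1, O2 and N8, and partner B is `C/[CH:7]=[CH:3]\C=O`, which bears C3 and C7.

Reading the structures: in partner A, C1 is a methylene end double-bonded to N8, N8 carries the phenyl group and the formal positive charge, and O2 on N8 carries the formal negative charge. Partner B has the double bond C7-C3, drawn cis, with a methyl group on C7 and the formyl group on C3. Two bonds form, C1-C7 and O2-C3, so a five-membered ring closes through C1, N8, O2, C3 and C7. C1-N8 drops to a single bond, and C7-C3 drops to a single bond. N8-O2 is drawn single on both sides.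

The forecaster reasoned that the formyl group on C3 would pull electron density out of the alkene. It mistook C1 for the more nucleophilic end of the dipole, which in a nitrone is the oxygen, and so reasoned that C1 should attack C7 at the methyl end. The forecaster expected C1-C7 to be the shorter forming bond, with O2-C3 trailing and noticeably longer. It guessed a length for each of them from that picture. The methyl group on C7 should add a cost to the leading bond, and the cis arrangement should add another as the ring closes. The forecaster judged that these costs would have to be set against the pull of the formyl group, and it guessed a barrier from that balance. The forecaster reasoned that the bonds would be far enough along to call the transition state central.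

Now the calculation, one item at a time. The path has a single stage, and the saddle point has a single imaginary frequency of 392i cm-1. How far apart are the atoms that have to meet? The optimised structure has C1-C7 measuring 2.03 Å at the transition state. The forecast of 2.20 Å for C1-C7 was 0.17 Å too long. On the oxygen side the saddle point has O2-C3 measuring 2.34 Å. The forecast of 2.38 Å for O2-C3 was 0.04 Å too long, which counts as a hit. For reference, the ring in the product has C1-C7 measuring 1.54 Å at the product end of the path and O2-C3 measuring 1.43 Å.

How far along have the bonds come? By bond order is meant the Wiberg bond order in the IAO basis, by charge the IAO charge, at B3LYP-D3(BJ)/def2-SVP. The saddle point carries a bond order of 0.47 for C1-C7 at the transition state and a bond order of 0.22 for O2-C3. Inside the partners the same point has a bond order of 1.28 for C1-N8, a bond order of 1.41 for C7-C3 and a bond order of 1.27 for N8-O2. Put as progress, C1-C7 has made 47% of its change in bond order, and O2-C3 has made 22% of its change in bond order. On average the two forming bonds stand at 35% of their change in bond order. The pair of forming bonds comes with a synchronicity of 0.64 at the transition state. The blind forecast that the transition state would be central does not hold: the saddle point is early. Looking at the motion over the saddle point, of the stretching of the two forming bonds in the imaginary mode, C1-C7 makes up 86%.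

Which orbitals face each other? Partner A has the HOMO of partner A at -6.2 eV at B3LYP-D3(BJ)/def2-SVP and the LUMO of partner A at -1.6 eV at B3LYP-D3(BJ)/def2-SVP. Partner B has the HOMO of partner B at -6.9 eV at B3LYP-D3(BJ)/def2-SVP and the LUMO of partner B at -1.9 eV at B3LYP-D3(BJ)/def2-SVP. Across the two, the gap from the HOMO of partner A to the LUMO of partner B at B3LYP-D3(BJ)/def2-SVP, 4.3 eV, is smaller than the gap from the HOMO of partner B to the LUMO of partner A at B3LYP-D3(BJ)/def2-SVP, 5.3 eV.

Now the energies. The level is PBE0-D3(BJ)/def2-TZVP//B3LYP-D3(BJ)/def2-SVP in the gas phase, the energies are given in enthalpy and a barrier is counted from the separated molecules, unless something else is named. Reaching the saddle point takes 10.7 kcal/mol of electronic energy to distort partner A into its transition-state shape at B3LYP-D3(BJ)/def2-SVP in the gas phase. Partner B needs 8.7 kcal/mol of electronic energy to distort partner B into its transition-state shape at B3LYP-D3(BJ)/def2-SVP in the gas phase. Between the two partners in those shapes the calculation has an electronic interaction energy of -19.8 kcal/mol between the two distorted partners at the transition state at B3LYP-D3(BJ)/def2-SVP in the gas phase. From end to end the step comes to a -30.8 kcal/mol reaction energy between the separate, relaxed molecules of the two sides, in enthalpy at PBE0-D3(BJ)/def2-TZVP//B3LYP-D3(BJ)/def2-SVP in the gas phase.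

Last item, the height of the climb. In the calculation, level after level on the same structures (the saddle point and the minima on both sides, from B3LYP-D3(BJ)/def2-SVP), the barrier in enthalpy above the separated molecules in the gas phase reads 9.3 kcal/mol at B3LYP/6-31G(d), 8.0 kcal/mol at M06-2X/def2-TZVP, 7.7 kcal/mol at ωB97M-V/def2-TZVP and 3.6 kcal/mol at PBE0-D3(BJ)/def2-TZVP. The blind forecast of 15.0 kcal/mol for the barrier in enthalpy above the separated molecules at PBE0-D3(BJ)/def2-TZVP//B3LYP-D3(BJ)/def2-SVP in the gas phase was 11.4 kcal/mol too high.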